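In `Fc1ccc([C:7]#[N+:9][CH2-:3])cc1` a fluorophenyl ring sits on C7, N9 bears a formal positive charge, and C3 is a methylene end with a formal negative charge. This molecule stays the same through all five members. Its partner in the difluoromethyl member is `FC(F)C[C:8]#[CH:1]`, a terminal alkyne: C1 carries a hydrogen, and C8 carries a methylene that bears the varied group. The reaction as drawn is `Fc1ccc([C:7]#[N+:9][CH2-:3])cc1.FC(F)C[C:8]#[CH:1]>>Fc1ccc([C:7]2=[N:9][CH2:3][C:8](CC(F)F)=[CH:1]2)cc1`. Two bonds form in every member, C7-C1 and C3-C8, and C1-C8 drops to a double bond. The drawn product `Fc1ccc([C:7]2=[N:9][CH2:3][C:8](CC(F)F)=[CH:1]2)cc1` holds a five-membered ring with one nitrogen, and a double bond joins C7 to N9.

The varied group never touches a reacting atom directly: one saturated carbon separates it from C8. The members fall into two groups by the atom attached to that methylene. Three place an oxygen there: `C#CCOC(F)(F)F`, the trifluoromethoxy member, where the oxygen bears a carbon with three fluorines; `C#CCOC(=O)OC`, the methoxycarbonyloxy member, where it bears a carbonyl carbon; and `C#CCOCC`, the ethoxy member, where it bears a two-carbon chain. Two place a carbon there: the difluoromethyl member and `C#CCc1ncco1`, the oxazol-2-yl member, attached through the ring carbon that lies between oxygen and nitrogen.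

The forecaster reasoned that the dipole would supply the electrons, and that the barrier should fall as the alkyne became poorer in electrons. The forecaster argued that each group would act inductively through the methylene. The trifluoromethoxy group should withdraw most strongly and give the lowest barrier, with the methoxycarbonyloxy group next. The difluoromethyl group was thought to come after these two, and the oxazol-2-yl group would be slightly weaker still. The ethoxy group would withdraw only mildly and should leave the highest barrier of the five.

The barriers come next. Barriers are counted from the separated molecules; unless something else is named they are given in electronic energy, in the gas phase, at ωB97M-V/def2-TZVP//B3LYP-D3(BJ)/def2-SVP. The blind forecast that the barriers would rise in the order the trifluoromethoxy member, the methoxycarbonyloxy member, the difluoromethyl member, the oxazol-2-yl member and the ethoxy member holds as far as the calculation tells them apart: in rising order of the barrier in electronic energy above the separated molecules at ωB97M-V/def2-TZVP//B3LYP-D3(BJ)/def2-SVP in the gas phase: the trifluoromethoxy member, 5.8 kcal/mol, and the methoxycarbonyloxy member, 6.2 kcal/mol, about the same; the ethoxy member, 7.4 kcal/mol, and the oxazol-2-yl member, 7.9 kcal/mol, and the difluoromethyl member, 8.2 kcal/mol, about the same. In the calculation the series spans a range of 2.4 kcal/mol between the lowest and the highest value of the barrier in electronic energy above the separated molecules at ωB97M-V/def2-TZVP//B3LYP-D3(BJ)/def2-SVP in the gas phase in the series.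

The transition state itself is the next thing to inspect. The bond orders are of Wiberg's kind, in the IAO basis and the charges are IAO charges, at B3LYP-D3(BJ)/def2-SVP. The transition state is early in all five members. Bond progress comes member by member: the two forming bonds have made 17% of their change in bond order on average at the transition state of the trifluoromethoxy member; the two forming bonds have made 18% of their change in bond order on average at the transition state of the methoxycarbonyloxy member; the two forming bonds have made 18% of their change in bond order on average at the transition state of the ethoxy member. For the two members with a carbon on the methylene, the two forming bonds have made 19% of their change in bond order on average at the transition state of the difluoromethyl member, and the two forming bonds have made 19% of their change in bond order on average at the transition state of the oxazol-2-yl member. On the evenness of the two forming bonds, the oxygen group shows a synchronicity of 0.91 at the transition state of the trifluoromethoxy member, a synchronicity of 0.95 at the transition state of the methoxycarbonyloxy member and a synchronicity of 0.99 at the transition state of the ethoxy member. The other two members have a synchronicity of 0.98 at the transition state of the difluoromethyl member and a synchronicity of 0.98 at the transition state of the oxazol-2-yl member. C3-C8 and C7-C1 are about equally far along at the transition state of the difluoromethyl member, and C3-C8 and C7-C1 are about equally far along at the transition state of the oxazol-2-yl member. Likewise, at the transition state of the ethoxy member, C7-C1 and C3-C8 are about equally far along.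

The terminal alkyne carbon is the atom to look at for charge. The oxygen group has a charge of -0.21 e on C1 at the transition state of the trifluoromethoxy member, a charge of -0.22 e on C1 at the transition state of the methoxycarbonyloxy member and a charge of -0.24 e on C1 at the transition state of the ethoxy member. The carbon group has a charge of -0.23 e on C1 at the transition state of the difluoromethyl member and a charge of -0.23 e on C1 at the transition state of the oxazol-2-yl member.

The energy of the whole reaction remains. Across the series the calculation places the members as follows, in rising order of the reaction energy in electronic energy between the separate, relaxed molecules of the two sides at ωB97M-V/def2-TZVP//B3LYP-D3(BJ)/def2-SVP in the gas phase: the methoxycarbonyloxy member, -98.9 kcal/mol, and the trifluoromethoxy member, -98.9 kcal/mol, about the same; the ethoxy member, -97.8 kcal/mol, and the oxazol-2-yl member, -97.6 kcal/mol, and the difluoromethyl member, -97.0 kcal/mol, about the same. Does the reaction energy go along with the barrier here?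

Among the five members, in every pair that differs in both, the lower barrier in electronic energy above the separated molecules at ωB97M-V/def2-TZVP//B3LYP-D3(BJ)/def2-SVP in the gas phase goes with the lower reaction energy between the separate, relaxed molecules of the two sides.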